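Here is the drawing on our board: `O=C(NC1CCCCC1)c1c[n:2][c:8](-[c:4]2[c:5]([Cl:3])ccc[cH:7]2)[c:10](-[c:6]2c(Cl)ccc[cH:9]2)n1`. We start at the far end, on the cyclohexyl ring, step through the amide nitrogen to the carbonyl carbon, and land on a pyrazine ring. Walking round that ring past the carbon that bears a hydrogen, we reach N2 and then C8, which carries a chlorophenyl ring through C4. Its neighbour C10 carries a second chlorophenyl ring through C6. The moving part is the bond C4-C8, with the ring on C4 turning against the pyrazine. The step is a rotation about the bond between two aromatic rings, by way of the flat form. Next to the axis, C7 bears a hydrogen, C5 bears a chlorine, N2 is bare and C10 bears an aryl ring. Going through the plane brings C5 past N2 and C7 past C10. A neural network potential, OrbMol v2, supplied both geometries and energies.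

The forecaster began with the unlike neighbours, reasoning that the chlorine on C5 could pass bare N2 fairly easily, despite some repulsion from the nitrogen's lone pair, while H7 on C7 had to get past C10 with its bulky aryl ring. At the start, the forecaster thought, neither aryl ring could lie in the pyrazine plane, as the neighbouring rings crowded each other and the chlorine demanded a twist, which gave up most of the conjugation. It pictured the ring planes short of perpendicular, somewhat more twisted than in a simple ortho-chlorinated biaryl, with the neighbouring rings partly stacked face to face. The flat form, it reasoned, charged a price for the chlorine-nitrogen contact and a larger one for driving H7 into C6 and the neighbouring ring. That ring could relax by turning toward perpendicular and presenting its face to H7, while the pyrazine bonds splayed and the substituents on C8 and C10 bent apart. Regained conjugation returned a little energy, but the lost stacking offset it. Adding these contributions and allowing for relaxation, the forecaster settled on a barrier above that of a lone ortho-chlorinated aryl on pyridine, yet far from locked.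

Now we turn to the calculation. Numbers mean electronic energy, gas phase, with barriers from the first minimum, save where noted. The calculation gives a 12.7 kcal/mol barrier in electronic energy. Only one starting conformer was followed. We also write down a free energy barrier of 13.4 kcal/mol at 298 K (low modes after Grimme). The guess for the barrier in electronic energy, 11.0 kcal/mol, lay 1.7 kcal/mol too low. End minus start is 0.7 kcal/mol in electronic energy, too little to call one the lower. In free energy at 298 K the end lies at 1.2 kcal/mol against the start. The potential's training target was ωB97M-V/def2-TZVPD, which it reproduces approximately.

We sketch the saddle point in the middle of the board, with the start on one side and the end on the other. The twist of one ring against the other reads 2° at the saddle point, against about 75° before the turn and about 55° after the turn. On the twist at the start the forecaster said 58°, which is about 17° too narrow. The dihedral angle C5-C4-C8-C10 measures 178° at the saddle point. Next we tour the edges of the moving ring. On the edge where C5 faces N2, the closest contact at the saddle point is Cl3···N2 at 2.81 Å. On the edge where C7 faces C10, the closest contact at the saddle point is H7···C6 at 2.16 Å. We then step from the contacts to the frame that holds them. The angle C4-C8-C10 goes from 121° before the turn to 126° at the saddle point and to 122° after the turn. C4-C8 is 1.49 Å before the turn, 1.50 Å at the saddle point and 1.49 Å after the turn. Our eyes move across to the neighbouring ring. C10-C6 turns as well on the way. That completes the route we drew. The passage with C5 facing C10 was not computed.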